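Let us begin with what the forecaster had in hand: the structures, the bonds that change, the level and the medium. It had no number from the calculation, so for the moment you stand exactly where it stood. The step is drawn like this: `COC(=O)[C@]1(CO)C[C@H:1]2[CH:9]=[CH:7][C@@H:4]1[C:3](=O)[O:5]2>>O=[C:3]=[O:5].COC(=O)[C@]1(CO)C[CH:1]=[CH:9][CH:7]=[CH:4]1`.

The step drawn here, read from left to right, is a retro-Diels-Alder loss of carbon dioxide from the bicyclic adduct of a 2-pyrone and an alkene.

What can you read off the drawing? The reactant has a six-membered carbocycle, and one quaternary carbon of that ring carries an ester group and a hydroxymethyl group. A bridge spans the ring: C3, with its carbonyl oxygen, is bonded to C4, and O5 joins C3 to C1. Between C7 and C9 the drawing has a double bond. Two bonds break, C4-C3 and C1-O5, and C3 and O5 leave as carbon dioxide, with O5-C3 rising to a double bond. In the ring, C4-C7 rises to a double bond and so does C9-C1, while C7-C9 drops to a single bond. The result is a conjugated diene.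

What can you reason from that alone? The forecaster reasoned that the polar bond C1-O5 would be the weaker of the two breaking bonds. It argued that this weaker bond would bring the barrier below that of an all-carbon case. The forecaster guessed a figure for that barrier as well. The forecaster expected C4-C3 to be somewhat longer than C1-O5 at the saddle point. The forecaster thought the developing conjugation needed both ends to move together, and it expected a central transition state.

Now open the calculation. What does the saddle point look like? The optimised structure has a single imaginary frequency of 524i cm-1. Take the carbon-oxygen bond, with C1-O5 measuring 1.45 Å at the reactant end of the path and C1-O5 measuring 2.17 Å at the transition state. The forecast of 2.10 Å for C1-O5 is 0.07 Å shorter than the calculated value and counts as a hit.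

And the carbon-carbon bond? Its path runs from C4-C3 measuring 1.53 Å at the reactant end of the path to C4-C3 measuring 1.80 Å at the transition state. The forecast of 2.22 Å for C4-C3 is 0.42 Å longer than the calculated value. Of the stretching of the two breaking bonds in the imaginary mode, C4-C3 makes up 62%.

How far has each bond come? For this question, the bond orders are of Wiberg's kind, in the IAO basis and the charges are IAO charges, at B3LYP-D3(BJ)/def2-SVP. The saddle point has C4-C3 with a bond order of 0.58 at the transition state and C1-O5 with a bond order of 0.27. Around the ring you find C4-C7 with a bond order of 1.26, C9-C1 with a bond order of 1.41 and C7-C9 with a bond order of 1.45. The departing unit has O5-C3 with a bond order of 1.53. C4-C3 has made 37% of its change in bond order, and C1-O5 has made 70% of its change in bond order. So the two ends move less closely together than the forecaster expected, with C1-O5 ahead. The two breaking bonds have made 54% of their change in bond order on average. The blind forecast that the transition state would be central holds: the transition state is central.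

What about the sequence of events? Along the path C1-O5 changes before C4-C3, and the path runs in one stage. Alongside this stands a synchronicity of 0.70 at the transition state. Look at the oxygen too: O5 carries a charge of -0.34 e on O5 at the reactant end of the path and a charge of -0.43 e on O5 at the transition state.

That leaves the energies, and you need their terms before you read them. Barriers are counted from the reactant at its lowest located minimum; unless something else is named they are given in electronic energy, in the gas phase, at PBE0-D3(BJ)/def2-TZVP//B3LYP-D3(BJ)/def2-SVP. For the step as a whole, the calculation has a 0.9 kcal/mol reaction energy in electronic energy between the separate, relaxed molecules of the two sides at PBE0-D3(BJ)/def2-TZVP//B3LYP-D3(BJ)/def2-SVP in the gas phase.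

What does a surrounding medium do to the climb? Going from the gas phase to the SMD (solvation model based on density) continuum model of acetonitrile at B3LYP-D3(BJ)/def2-SVP, in electronic energy, lowers the barrier, counted from the reactant at its lowest located minimum, by 2.6 kcal/mol. Going from the gas phase to the SMD (solvation model based on density) continuum model of toluene at B3LYP-D3(BJ)/def2-SVP, in electronic energy, moves the barrier, counted from the reactant at its lowest located minimum, by 0.9 kcal/mol, which counts as about the same.

And how high is the barrier itself? On the geometries optimised at B3LYP-D3(BJ)/def2-SVP, the saddle point's and those of the minima on both sides, the barrier in electronic energy above the reactant at its lowest located minimum in the gas phase comes to 34.4 kcal/mol at B3LYP-D3(BJ)/def2-SVP, 43.8 kcal/mol at M06-2X/6-31G(d), 39.7 kcal/mol at PBE0-D3(BJ)/def2-SVP, 41.6 kcal/mol at ωB97X-D/def2-SVP and 37.9 kcal/mol at PBE0-D3(BJ)/def2-TZVP. The blind forecast of 30.0 kcal/mol for the barrier in electronic energy above the reactant at its lowest located minimum at PBE0-D3(BJ)/def2-TZVP//B3LYP-D3(BJ)/def2-SVP in the gas phase lies 7.9 kcal/mol under the calculated value.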